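The forecaster thought the two structures looked like a poor match. The step as drawn is `C[N:2]=[N+:9]=[N-:4].CCC/[CH:7]=[CH:8]\C>>CCC[C@@H:7]1[N:4]=[N:9][N:2](C)[C@@H:8]1C`. The step drawn here, read from left to right, is a 1,3-dipolar cycloaddition of an azide to an alkene. Partner A is `C[N:2]=[N+:9]=[N-:4]`, which bears N2, N4 and N9, and partner B is `C/[CH:8]=[CH:7]\CCC`, which bears C7 and C8.

For a chemist planning a reaction, the drawing is the place to begin, and a good deal can be read straight off the page. The azide carries a methyl group on N2, N9 stands in the middle of the chain with a formal plus charge, and N4 is the bare end with a formal minus charge. The alkene has a propyl group on C7 and a methyl group on C8, and those two groups stand cis across the double bond. Two bonds form, N2-C8 and N4-C7, and they close a five-membered ring made of C7, N4, N9, N2 and C8. The azide supplies three of those ring atoms and the alkene supplies two. C8-C7 drops to a single bond, and N2-N9 drops to a single bond as well. The drawn product has a double bond between N4 and N9, carries no formal charges, and has its methyl group on N2, the ring nitrogen bonded to C8.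

The forecaster reasoned that an alkyl azide would be a weak dipole. It reasoned that the alkene would be a poor partner, with no electron-withdrawing group to pull its orbital energies down. The propyl group on C7 and the methyl group on C8 should get in the way of the incoming azide. Joining two free molecules into one should add a further penalty in free energy. The forecaster concluded that these points would all add to the barrier.

On the lengths, the forecaster expected the two forming bonds to be fairly even. It mistook N4 for the more nucleophilic end of the azide, which is in fact the methyl-bearing N2, and reasoned that N4-C7 should be somewhat shorter than N2-C8. It thought the small difference between propyl and methyl would count for less than this supposed electronic preference. For a weak dipole and an unactivated alkene the forecaster expected a central transition state.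

Now the calculation. Unless something else is named, barriers are counted from the separated molecules and given in free energy (harmonic, 1 atm), in the gas phase, at ωB97M-V/def2-TZVP//B3LYP-D3(BJ)/def2-SVP. The electronic figure comes first, with a barrier of 14.5 kcal/mol at B3LYP-D3(BJ)/def2-SVP in the gas phase, in electronic energy, above the separated molecules. For the climb in free energy, the step needs a barrier of 34.3 kcal/mol at ωB97M-V/def2-TZVP//B3LYP-D3(BJ)/def2-SVP in the gas phase, in free energy (harmonic, 1 atm), above the separated molecules. The blind forecast of 33.0 kcal/mol for the barrier in free energy (harmonic, 1 atm) above the separated molecules at ωB97M-V/def2-TZVP//B3LYP-D3(BJ)/def2-SVP in the gas phase lies 1.3 kcal/mol under the calculated value and counts as a hit. Across the whole step the calculation has a reaction energy of -14.3 kcal/mol at ωB97M-V/def2-TZVP//B3LYP-D3(BJ)/def2-SVP in the gas phase, in free energy (harmonic, 1 atm), between the separate, relaxed molecules of the two sides.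

Next comes the price of bending each molecule into place. The calculation asks for 21.3 kcal/mol of electronic energy to distort partner A into its transition-state shape at B3LYP-D3(BJ)/def2-SVP in the gas phase. Alongside that stands 8.5 kcal/mol of electronic energy to distort partner B into its transition-state shape at B3LYP-D3(BJ)/def2-SVP in the gas phase. Between the two partners the calculation finds an electronic interaction energy of -15.4 kcal/mol between the two distorted partners at the transition state at B3LYP-D3(BJ)/def2-SVP in the gas phase.

On the frontier orbitals, the gap from the HOMO of partner A to the LUMO of partner B at B3LYP-D3(BJ)/def2-SVP, 7.6 eV, is larger than the gap from the HOMO of partner B to the LUMO of partner A at B3LYP-D3(BJ)/def2-SVP, 5.8 eV. The bond orders are of Wiberg's kind, in the IAO basis and the charges are IAO charges, at B3LYP-D3(BJ)/def2-SVP. On the movement of charge, partner A has taken up 0.08 e of charge at the transition state, and partner B has given up 0.08 e of charge at the transition state. Atom by atom, the azide nitrogen N2 starts with a charge of -0.28 e on N2 at the reactant end of the path and then carries a charge of -0.21 e on N2 at the transition state. Its partner carbon C8 starts with a charge of -0.14 e on C8 at the reactant end of the path and then carries a charge of -0.09 e on C8 at the transition state.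

Along the path the bonds change in one stage. The two new bonds at the transition state are the next thing a chemist asks about. The optimised structure has N2-C8 measuring 2.19 Å at the transition state. The forecast of 2.25 Å for N2-C8 is 0.06 Å longer than the calculated value and counts as a hit. Turning to the bond at the bare end of the azide, the calculation has N4-C7 measuring 2.15 Å. The forecast of 2.15 Å for N4-C7 is exactly the calculated value and counts as a hit. The finished ring has N2-C8 measuring 1.47 Å at the product end of the path and N4-C7 measuring 1.49 Å.

How far have the bonds come at the transition state? The two new ones stand at a bond order of 0.30 for N2-C8 at the transition state and a bond order of 0.35 for N4-C7. The bonds already present in the two partners stand at a bond order of 1.43 for N2-N9, a bond order of 1.53 for C8-C7 and a bond order of 2.07 for N9-N4. Counted as progress, N2-C8 has covered 32% of the way to its product bond order, and N4-C7 has covered 36% of the way to its product bond order. The two forming bonds have made 34% of their change in bond order on average. The blind forecast that the transition state would be central does not hold: the transition state is early.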